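`CS[C:2]([O:7][CH2:4][C:6](c1ccccc1)=[CH2:3])=[S:1]`

S1-C3 and O7-C4 are the two bonds at issue in `CS[C:2]([O:7][CH2:4][C:6](c1ccccc1)=[CH2:3])=[S:1]>>CS[C:2](=[O:7])[S:1][CH2:3][C:6](c1ccccc1)=[CH2:4]`. As drawn, from left to right, this step is a concerted [3,3] rearrangement of an O-allylic thiono compound to the S-allylic thiolo compound.

The reactant is `[CH2:3]=[C:6]([CH2:4][O:7][C:2](=[S:1])SC)c1ccccc1`. Its thiocarbonyl carbon, C2, has three neighbours: S1, joined by a double bond; O7, joined by a single bond; and the sulfur of a methylsulfanyl group. O7 carries the methylene carbon C4, and this oxygen is the link between C2 and the allylic unit. That unit is a chain of three carbons, C4, C6 and C3. C4 is joined to C6 by a single bond, and C6 is joined to the terminal methylene carbon C3 by a double bond. C6, the middle carbon of the chain, bears a phenyl group. C3 and C4 each carry two hydrogens, so neither end of the chain bears a carbon substituent.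

The product is `[CH2:4]=[C:6]([CH2:3][S:1][C:2](=[O:7])SC)c1ccccc1`, built from the same atoms with a different connection. S1 is now singly bonded to both C2 and C3, and O7 is doubly bonded to C2 and has no bond to carbon C4. The allylic unit is therefore attached through the opposite end of its chain, and the terminal methylene group of the product is C4.

Four further bonds differ between the two drawings. S1-C2 drops to a single bond, and C2-O7 rises to a double bond. In the chain, C6-C3 drops to a single bond, and C4-C6 rises to a double bond. One bond forms and one breaks, so the thiocarbonyl group of the reactant has become a carbonyl group in the product, and the double bond of the chain has moved from one side of C6 to the other.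

At the saddle point, S1, C2, O7, C4, C6 and C3 form a ring of six atoms, and its shape is a boat. The methylsulfanyl group stays on C2 and the phenyl group stays on C6 from one end of the step to the other.

A bond's progress is the share made of its change in Wiberg bond order from end to end of the path; the energies, electronic, in the gas phase, at B3LYP-D3(BJ)/def2-SVP, count from the minimum at the reactant end of the path. 24.5 kcal/mol up to the saddle point, -10.5 kcal/mol from end to end of the path. The saddle point in numbers: S1-C3 2.57 Å (bond order 0.30) and O7-C4 1.89 Å (bond order 0.43). On the mean the two forming and breaking bonds have come 42% of their way at the saddle point; the 205 steps of its class computed alike show a median of 42%, eight of ten between 40% and 44%: this step lies inside that span. Up to a reaction energy of -11.7 kcal/mol, their median, these steps make up the more downhill half, with saddle points at a median of 41%; the other half at 43%: 2 points apart, the more downhill half the less far along, but step by step the tie is weak (a correlation of +0.47 between reaction energy and progress; under +0.50): in this class the two halves do not part clearly; this step is of the less downhill half. Three classes, computed alike and ordered by their median reaction energies, each with that median and, behind it, the median of how far the bonds have come at its saddle points: 39 steps of the kind a ring closure of an N-imidoyl nitrile imine to a 4H-1,2,4-triazole: -50.8 kcal/mol, 11%; this step's own class, 205 steps: -11.7 kcal/mol, 42%; 171 steps of the kind a 1,3-shift of a silyl group from carbon to oxygen: -7.8 kcal/mol, 54%. In 0 of every 100 steps of this step's class the bond that stands in S1-C3's place is further along at the saddle point than the one in O7-C4's, in 77 the other way round; in 23 the two are level or no call can be made; in this step O7-C4 is the further along. A next step of this step's class has 2 points to allow for around the class's median: eight of ten or more of its steps keep within that.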